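The forecaster could see two drawn reactants, the drawn product, the bonds that change and the shape asked for at the saddle point; it could see no energy, no length and no bond order. The reaction is `[CH2:6]=[CH:9][CH:4]=[CH2:5].CC(=O)/[CH:3]=[CH:7]/C(F)(F)F>>CC(=O)[C@H:3]1[CH2:6][CH:9]=[CH:4][CH2:5][C@@H:7]1C(F)(F)F`. As to names, partner A is `[CH2:6]=[CH:9][CH:4]=[CH2:5]`, which bears C4, C5, C6 and C9, and partner B is `CC(=O)/[CH:3]=[CH:7]/C(F)(F)F`, which bears C3 and C7. Read off the drawings, C6-C3 forms and C5-C7 forms, so a six-membered carbocycle closes. In the same step C6-C9 drops to a single bond, C4-C5 drops to a single bond, C3-C7 drops to a single bond, and C9-C4 rises to a double bond. C3 bears the acetyl group and C7 bears the trifluoromethyl group. The arrangement considered is exo, with the acetyl carbonyl group s-cis to the C3-C7 double bond, and the reacting atoms form a ring of six atoms.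

The forecaster reasoned that both groups on the alkene pull its empty orbital down in energy, and it reasoned that the four-carbon molecule should then be the one that supplies electrons. It thought that groups at both alkene carbons would add a cost at both new bonds. The forecaster assumed that bringing two molecules together would cost entropy as well, and its guessed barrier counted that in. On the lengths, the forecaster argued that the carbon beta to the carbonyl group should carry the largest share of the accepting orbital. It expected the C5 end to come closer to C7 than the C6 end to C3, and it thought that the trifluoromethyl group would push back and moderate the difference. The forecaster judged that both new bonds would still be far from their final lengths, and it concluded that the saddle point would lean toward neither side.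

The geometry comes before any energy. At the acetyl-bearing carbon the optimised saddle point shows a C6-C3 distance of 2.48 Å at the transition state. On that contact, the forecast of 2.45 Å for C6-C3 is 0.03 Å shorter than the calculated value and counts as a hit. At the trifluoromethyl-bearing carbon the same structure has a C5-C7 distance of 2.12 Å. The forecast of 2.15 Å for C5-C7 is 0.03 Å longer than the calculated value and counts as a hit. Both contacts end alike, with a C6-C3 distance of 1.54 Å at the product end of the path and a C5-C7 distance of 1.54 Å. The structure has a single imaginary frequency of 393i cm-1, and the path has a single stage.

The energies need a convention: what follows is free energy (harmonic, 1 M) at ωB97M-V/def2-TZVP on geometries from B3LYP-D3(BJ)/def2-SVP in the gas phase wherever nothing else is named, with each barrier counted from the separated molecules. The climb to the saddle point comes out as a barrier of 26.8 kcal/mol in free energy (harmonic, 1 M) above the separated molecules at ωB97M-V/def2-TZVP//B3LYP-D3(BJ)/def2-SVP in the gas phase. Against this value, the blind forecast of 27.0 kcal/mol for the barrier in free energy (harmonic, 1 M) above the separated molecules at ωB97M-V/def2-TZVP//B3LYP-D3(BJ)/def2-SVP in the gas phase lies 0.2 kcal/mol over the calculated value and counts as a hit. The ring closure itself comes with a reaction energy of -32.1 kcal/mol in free energy (harmonic, 1 M) between the separate, relaxed molecules of the two sides at ωB97M-V/def2-TZVP//B3LYP-D3(BJ)/def2-SVP in the gas phase.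

What remains is where the saddle point lies between the two ends of the path. For this question, the bond orders are of Wiberg's kind, in the IAO basis and the charges are IAO charges, at B3LYP-D3(BJ)/def2-SVP. In these terms C6-C3 has made 26% of its change in bond order at the transition state, and C5-C7 has made 40% of its change in bond order. On average the two forming bonds stand at 33% of their change in bond order. Concerning the position of the saddle point along the path, the blind forecast that the transition state would be central does not hold: the saddle point is early.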